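Which bonds are made and broken in `C[N+:6](C)([CH2:4][CH3:9])[CH-:1][c:7]1cccc(Cl)c1>>[CH2:9]=[CH2:4].C[N:6](C)[CH2:1][c:7]1cccc(Cl)c1`, and where does the barrier of this step stand in its class?

The step drawn here, read from left to right, is an alpha',beta elimination of a free ammonium ylide over five centres, the ylide carbon taking the beta hydrogen, giving an alkene and a tertiary amine.

The bonds to be made and broken are these: H9-C1 forms, H9-C9 breaks and C4-N6 breaks. The reactant `C[N+:6](C)([CH2:4][CH3:9])[CH-:1][c:7]1cccc(Cl)c1` carries a positive formal charge on N6 and a negative formal charge on C1, and these two atoms are directly bonded. N6 bears two methyl groups, the ethyl group of C4 and C9, and C1. C1 bears one hydrogen and a benzene ring, joined through C7, and that ring has a chlorine meta to C7. H9 passes from C9 to C1, which then carries two hydrogens. C9-C4 rises to a double bond, and the two carbons leave as ethene, `C=C`. In the other product, `C[N:6](C)[CH2:1][c:7]1cccc(Cl)c1`, N6 is a neutral amine nitrogen and C1 is a methylene carbon between N6 and the ring.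

Every barrier here is an electronic energy at B3LYP-D3(BJ)/def2-SVP; a solvent model enters by single points alone, on the geometries optimised in the gas phase; each barrier stands above the reactant at its lowest located minimum. For this step the calculation gives a barrier of 9.8 kcal/mol in the gas phase and of 17.6 kcal/mol in a conductor-like polarizable continuum model of acetonitrile, and the shift is +7.8 kcal/mol. Looking at all 35 counted steps of this class, the shift of the barrier has +6.3 kcal/mol as its median and +4.5 kcal/mol to +7.9 kcal/mol as the span of eight in ten; this step is one of the counted; it lies within that span. When a further step of the class is taken up, the class's rule gives that step's barrier in the conductor-like model of acetonitrile as the one in the gas phase plus 6.3 kcal/mol, the margin being 1.8 kcal/mol, the span's greatest distance from the median; the margin speaks of the shift alone and leaves open whether the continuum model is right. On the present step 9.8 kcal/mol plus 6.3 kcal/mol comes out at 16.1 kcal/mol; the calculation in the conductor-like model of acetonitrile gives 17.6 kcal/mol, and that leaves 1.5 kcal/mol, inside the margin; had nothing been added, 7.8 kcal/mol would lie between the two. B3LYP-D3(BJ)/def2-SVP puts this step's gas-phase barrier too low: on the same geometries ωB97M-V/def2-TZVP gives 19.6 kcal/mol.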